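Six atoms form the ring in which the bonds change, and the reaction as drawn names them: `Cl/[CH:9]=[CH:2]/[CH:6]=[O:8].CO/[CH:1]=[CH:3]/C>>CO[C@@H:1]1[O:8][CH:6]=[CH:2][C@@H:9](Cl)[C@H:3]1C`. Read round the ring, they are O8, C6, C2, C9, C3 and C1. The step drawn here, read from left to right, is a hetero-Diels-Alder reaction of a heterodiene with an alkene. The group on the alkene carbon without the donor sits under the heterodiene's two inner atoms, and the donor group on the alkene points away from them.

What has to be known at the outset is which bonds are in play. C9-C3 and O8-C1 are the new bonds. C2-C6 rises to a double bond, and C6-O8, C9-C2 and C3-C1 each drop to a single bond. That much the drawing settles. It leaves open how high the saddle point stands, in what kind of energy that height is meant, and from which zero it is measured. A sceptic asks for each of these before trusting any figure called the barrier.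

A convention has to come first: unless something else is named, an energy here is an electronic energy at ωB97M-V/def2-TZVP on geometries from B3LYP-D3(BJ)/def2-SVP in the gas phase and a barrier is counted from the separated molecules. For the bare electronic energy, the calculation gives a barrier of 16.0 kcal/mol in electronic energy above the separated molecules at ωB97M-V/def2-TZVP//B3LYP-D3(BJ)/def2-SVP in the gas phase. What happens to that figure once the vibrations count? Zero-point energy brings a barrier of 17.6 kcal/mol in electronic energy with zero-point energy above the separated molecules at ωB97M-V/def2-TZVP//B3LYP-D3(BJ)/def2-SVP in the gas phase. And the enthalpy? Here the step has a barrier of 16.8 kcal/mol in enthalpy above the separated molecules at ωB97M-V/def2-TZVP//B3LYP-D3(BJ)/def2-SVP in the gas phase.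

What does the free energy make of the same saddle point? The harmonic treatment gives a barrier of 30.7 kcal/mol in free energy (harmonic, 1 atm) above the separated molecules at ωB97M-V/def2-TZVP//B3LYP-D3(BJ)/def2-SVP in the gas phase. How much hangs on the handling of the low modes? The treatment after Grimme gives a barrier of 31.0 kcal/mol in free energy (low modes after Grimme, 1 atm) above the separated molecules at ωB97M-V/def2-TZVP//B3LYP-D3(BJ)/def2-SVP in the gas phase.

The reference state needs checking too. The standard state of a free energy for dissolved molecules is the fixed reference concentration at which each species is counted, in place of a fixed reference pressure. With that reference, the harmonic treatment gives a barrier of 28.8 kcal/mol in free energy (harmonic, 1 M) above the separated molecules at ωB97M-V/def2-TZVP//B3LYP-D3(BJ)/def2-SVP in the gas phase. The low modes after Grimme give a barrier of 29.1 kcal/mol in free energy (low modes after Grimme, 1 M) above the separated molecules at ωB97M-V/def2-TZVP//B3LYP-D3(BJ)/def2-SVP in the gas phase.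

One assumption remains untested: the zero. Where else can the count start? The calculation has a barrier of 19.0 kcal/mol in electronic energy above the complex of the two partners at ωB97M-V/def2-TZVP//B3LYP-D3(BJ)/def2-SVP in the gas phase. Turning to free energy, the same saddle point carries a barrier of 23.5 kcal/mol in free energy (harmonic, 1 M) above the complex of the two partners at ωB97M-V/def2-TZVP//B3LYP-D3(BJ)/def2-SVP in the gas phase.

How far apart do the two zeros lie? Counted from the complex of the two partners the barrier in electronic energy at B3LYP-D3(BJ)/def2-SVP in the gas phase is 6.3 kcal/mol higher than counted from the separated molecules. One caution: in a basis of this size each partner borrows the other's basis functions once the two are close, which lowers the complex and the transition state by a few kcal/mol against the separated molecules (basis-set superposition).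

Where does the step lead, once the ring of `CO[C@@H]1OC=C[C@@H](Cl)[C@H]1C` has closed? The path ends with a reaction energy that comes to -29.1 kcal/mol in electronic energy between the minima at the two ends of the path at B3LYP-D3(BJ)/def2-SVP in the gas phase. The step closes with a reaction energy that comes to -33.5 kcal/mol in electronic energy between the minima at the two ends of the path at ωB97M-V/def2-TZVP//B3LYP-D3(BJ)/def2-SVP in the gas phase.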